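Let us start with what is drawn on the board. The reactant is `C=[C:4](C/[N:9]=[CH:3]\N)[NH:1]C`. C4 is an alkene carbon: it bears a terminal methylene end, the methylamino nitrogen N1, and a methylene link that leads on to N9. N9 is doubly bonded to C3, and C3 carries an amino group and one hydrogen. The product is `C=[C:4]1C[N:9]1[CH:3](N)[NH:1]C`. There C4 still has its exocyclic double bond, but it now sits in a ring of three atoms with the methylene link and N9, and N1 with its methyl group has moved over to C3. So two bonds form and one breaks. N1-C3 forms. C4-N9 forms and closes the small ring. N1-C4 breaks. C3-N9 drops to a single bond. The reacting atoms N1, C3, N9 and C4 make up a ring of four atoms at the transition state.

What would one guess from the drawing alone? The forecaster reasoned that the lone pair on N1 should attack the imine carbon C3 as the opening event. It pictured N9 then becoming nucleophilic, and it expected N9 to displace N1 from C4 in a substitution-like move. The forecaster thought that C4-N9 and N1-C4 would change almost jointly in a second stage, through one transition state. The cost was expected to come from cleaving a carbon-nitrogen bond next to an alkene, from closing a three-membered ring, and from charge separation that the forecaster thought would go unstabilised. The forecaster reasoned that these costs would only be paid once the new ring has largely formed, so the transition state should lie late.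

Now we walk along the computed path. Two conventions before any number: bond orders are Wiberg bond orders in the IAO basis, and barriers are counted from the minimum at the reactant end of the path; unless something else is named they are given in electronic energy, in the gas phase, at B3LYP-D3(BJ)/def2-SVP.

We stop on the way up and look at all three bonds around the four-membered ring: 52% into the stretch of the path in which the bonds change, the electronic energy at B3LYP-D3(BJ)/def2-SVP in the gas phase stands at 83.4 kcal/mol above the minimum at the reactant end of the path; N1-C3 is 1.60 Å long (bond order 0.74), C4-N9 is 1.86 Å long (0.39), N1-C4 is 1.63 Å long (0.78). Where are the halfway marks of the individual bonds? For the migrating nitrogen's new bond, N1-C3 is half changed at 33% of the stretch of the path in which the bonds change. For the ring closure, C4-N9 is half changed at 60% of that stretch, and for the cleavage, N1-C4 is half changed at 63% of that stretch. As to the sequence, the blind forecast that N1-C3 would change before N1-C4 along the path holds: along the path N1-C4 lags behind N1-C3. The other new bond has its own statement: along the path N1-C3 changes before C4-N9. On the number of stages, the blind forecast that the path would run in two stages does not hold: the path has a single stage.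

Where is the top? In the calculation the transition state comes at 63% of the stretch of the path in which the bonds change. The blind forecast that the transition state would be late holds: judged by how far the bond changes have come, the transition state is late.

How high is it? The climb comes out as an 88.8 kcal/mol barrier in electronic energy above the minimum at the reactant end of the path at B3LYP-D3(BJ)/def2-SVP in the gas phase. A single-point energy on the same geometries yields an 85.0 kcal/mol barrier in electronic energy above the minimum at the reactant end of the path at ωB97M-V/def2-TZVP//B3LYP-D3(BJ)/def2-SVP in the gas phase. Regarding the height, the blind forecast of 50.0 kcal/mol for the barrier in electronic energy above the minimum at the reactant end of the path at B3LYP-D3(BJ)/def2-SVP in the gas phase lies 38.8 kcal/mol under the calculated value.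

Finally we go to the product end and look at what is left of the old bond from N1 and at the two new ones: 98% into the stretch of the path in which the bonds change, the electronic energy at B3LYP-D3(BJ)/def2-SVP in the gas phase stands at 59.2 kcal/mol above the minimum at the reactant end of the path; N1-C3 is 1.46 Å long (bond order 0.97), C4-N9 is 1.45 Å long (0.98), N1-C4 is 2.26 Å long (0.06).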